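`c1cc([C:8]#[CH:7])co1.C[S:4][OH:6]`

The bonds to settle are C8-H6, C7-S4 and O6-H6, in this reaction: `c1cc([C:8]#[CH:7])co1.C[S:4][OH:6]>>C[S@@:4](/[CH:7]=[CH:8]/c1ccoc1)=[O:6]`. One partner is a furan, a five-membered ring with a single oxygen, and the ring carbon carrying the alkyne has no bond to that oxygen. The alkyne is terminal: C8 is its inner carbon, attached to the ring, and C7 is its outer carbon, carrying one hydrogen. The other partner is methanesulfenic acid, with a methyl group and O6 on S4, and H6 on O6. O6-H6 breaks and H6 passes to C8, where C8-H6 forms, and S4 attaches to the outer carbon of the alkyne as C7-S4 forms. In the product, C8 bears the former H6 as well as the furan ring, and C7 bears S4 as well as its own hydrogen. C8-C7, a triple bond in the alkyne, is a double bond there. S4 carries O6 as a sulfoxide oxygen, drawn doubly bound, with the methyl group and C7 as its other substituents, and it is drawn as a stereocentre.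
A card (the numbers of one class's reactions, counted together) of this reaction's class rests on 43 reactions that we have computed ourselves; each is, as drawn, a syn addition of a sulfenic acid to an alkyne over five centres, giving the vinyl sulfoxide; these reactions all pair a terminal alkyne with methanesulfenic acid or another sulfenic acid; of each the card counts the path that forms the new stereogenic double bond in the (E) form. From member to member of the card the group on the triple bond and the group on the sulfur of a sulfenic acid change; as drawn they differ in nothing else. At ωB97M-V/def2-TZVP//B3LYP-D3(BJ)/def2-SVP in the gas phase, all energies are electronic; a barrier counts from the separated molecules. The card's median barrier is 14.5 kcal/mol, and eight of ten of its barriers lie between 9.9 kcal/mol and 17.8 kcal/mol. The card's test on itself: each member is left out in turn and given the median of the others; the mean absolute error is 2.6 kcal/mol, and 42% of the estimates lie within two kcal/mol. The other members' median gives this reaction 14.6 kcal/mol. Calculated, this reaction's barrier is 14.0 kcal/mol. That lies inside the span of the card's middle eight tenths. At 0.6 kcal/mol too high, the estimate's miss is smaller than the card's mean error of 2.6 kcal/mol. At the saddle point, eight of ten of the card's reactions show C8-H6 at 1.41 Å to 1.57 Å; estimate 1.49 Å, calculation 1.50 Å; eight of ten of the card's reactions show C7-S4 at 2.28 Å to 2.38 Å; estimate 2.33 Å, calculation 2.32 Å; eight of ten of the card's reactions show O6-H6 at 1.09 Å to 1.19 Å; estimate 1.14 Å, calculation 1.13 Å.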